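`C[C:1](C)([CH:6]=O)[CH2:9][CH2:2]O`

As drawn, the two reactants share one skeleton. The quaternary carbon C1 carries two methyl groups, the formyl carbon C6 and the methylene carbon C9, and C9 is bonded to the chain end C2. In the hydroxy member, `C[C:1](C)([CH:6]=O)[CH2:9][CH2:2]O`, C2 bears a hydroxyl group; in the hydrogen member, `[CH3:2][CH2:9][C:1](C)(C)[CH:6]=O`, a hydrogen stands in its place and C2 is a methyl carbon. The varied group therefore sits directly on a reacting atom. C2 takes part in two of the changing bonds: C2-C6 forms and C2-C9 breaks. In addition C1-C6 breaks, and C1-C9 rises to a double bond in the alkene product `C=C(C)C`. The labelled equation for the hydroxy member is `C[C:1](C)([CH:6]=O)[CH2:9][CH2:2]O>>C[C:1](C)=[CH2:9].O=[CH:6][CH2:2]O`. The reacting atoms C1, C6, C2 and C9 form a ring of four atoms at the transition state.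

From the structures alone, the forecaster reasoned that the lone pairs of the hydroxyl group would stabilise C2 at the saddle point. It reasoned further that the group would make the new bond from C2 to the formyl carbon more polar. The forecaster also pictured a contact between the hydroxyl hydrogen and the aldehyde oxygen, which it thought would be better formed at the saddle point than in the reactant. Against this, the forecaster argued that the hydroxyl group would strengthen the bond from C2 that has to break (a mistake, since such a group slightly lowers the dissociation energy of an adjacent carbon-carbon bond), and that it would stabilise the reactant as well. On balance the forecaster expected the hydroxy member to have the lower barrier.

A convention for the energies comes in at this point: unless something else is named, an energy here is an electronic energy at B3LYP-D3/TZVP in the gas phase, and a barrier is counted from the reactant as the data set optimised it on its own. The energies are the RGD1 data set's own, at B3LYP-D3/TZVP; the set assigned each saddle point to its reaction with a trained classifier and reports no path followed from any of them at a DFT level; bond orders and charges are ours, at B3LYP-D3(BJ)/def2-SVP on the data set's geometries. On which member has which barrier: the blind forecast that the hydroxy member would have the lower barrier holds: the barrier in electronic energy at B3LYP-D3/TZVP in the gas phase (above the reactant as the data set optimised it on its own) for the hydroxy member, 85.4 kcal/mol, is lower than that for the hydrogen member, 88.1 kcal/mol. In the calculation, the barrier in electronic energy at B3LYP-D3/TZVP in the gas phase (above the reactant as the data set optimised it on its own) of the hydroxy member lies 2.7 kcal/mol below that of the hydrogen member. The blind forecast of 2.0 kcal/mol for the gap by which the hydroxy member would lie below the other, both barriers taken in electronic energy at B3LYP-D3/TZVP in the gas phase (above the reactant as the data set optimised it on its own), came out 0.7 kcal/mol too small, which counts as a hit.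

The transition states can now be set side by side, and for what follows the charges are IAO charges and the bond orders are of Wiberg's kind, in the IAO basis, at B3LYP-D3(BJ)/def2-SVP on the data set's geometries. The hydroxyl group stands on C2. The bond to ask about at once is the breaking one: C2-C9 at the transition state of the hydroxy member, 2.32 Å, is longer than C9-C2 at the transition state of the hydrogen member, 2.28 Å. For the forming bond at the same atom, C2-C6 at the transition state of the hydroxy member, 1.99 Å, is longer than that bond at the transition state of the hydrogen member, 1.95 Å. Within the hydroxy member, at the transition state of the hydroxy member, C2-C9 is further along than C2-C6, and C2-C9 is further along than C1-C6 at the transition state of the hydroxy member. Within the hydrogen member, C9-C2 is further along than C2-C6 at the transition state of the hydrogen member, and C9-C2 is further along than C1-C6 at the transition state of the hydrogen member. As to the position of the saddle point, the transition state is central in both members.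

The charges are taken atom by atom, beginning with the substituted carbon: the charge on C2 at the transition state of the hydroxy member, -0.10 e, is more positive than that at the transition state of the hydrogen member, -0.47 e. At its two reacting neighbours, the charge on C6 at the transition state of the hydroxy member, 0.20 e, is more negative than that at the transition state of the hydrogen member, 0.23 e, and the charge on C9 at the transition state of the hydroxy member, -0.17 e, is more negative than that at the transition state of the hydrogen member, -0.14 e. C2 and C6 thus differ less in charge in the hydroxy member, so by this measure the forecaster's guess of a more polar new bond did not hold. Around the quaternary carbon, the two members are about the same in the C1-C6 distance and the charge on C1, all at the transition state. What remains is the energy of the step as a whole: the reaction energy in electronic energy at B3LYP-D3/TZVP in the gas phase (between the molecules of the two sides, each as the data set optimised it on its own) for the hydrogen member, 18.5 kcal/mol, and that for the hydroxy member, 18.7 kcal/mol, are about the same.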